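The forecaster thought at once of a dipole adding across an alkene. To the forecaster the dipole with its trifluoromethyl group was strongly electrophilic. The forecaster judged the alkene partner to be electron-poor as well. The forecaster reasoned that the frontier gap would then be nothing special, so the barrier should be moderate, and it reasoned that part of the entropy loss would already be paid in the complex. On the lengths, the forecaster expected the bond to the terminal methylene carbon to be the shorter one. The forecaster expected the bond between the two substituted carbons to be the longer one, since the groups around those two carbons should keep them apart. Both lengths should still stand beyond their product values. The transition state was expected to be early.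

What has to be known before any of this can be checked? To begin with, who is who: partner A is `[O-:3][N+:7]#[C:8]C(F)(F)F`, which bears O3, N7 and C8, and partner B is `[CH2:2]=[C:9](Cl)C(=O)OC`, which bears C2 and C9. The whole change reads `FC(F)(F)[C:8]#[N+:7][O-:3].COC(=O)[C:9](Cl)=[CH2:2]>>COC(=O)[C@:9]1(Cl)[C:8](C(F)(F)F)=[N:7][O:3][CH2:2]1`. As drawn, C8-C9 forms and O3-C2 forms, and the product `COC(=O)[C@@:9]1(Cl)[CH2:2][O:3][N:7]=[C:8]1C(F)(F)F` holds a ring of five atoms. C9 carries the chlorine and the ester group, C8 the trifluoromethyl group, and C2 is the methylene end.

How close have the carbon atoms come at the saddle point? The optimised structure has C8-C9 measuring 2.24 Å at the transition state, against C8-C9 measuring 1.51 Å at the product end of the path. The blind forecast of 2.30 Å for C8-C9 at the transition state was 0.06 Å too long, which counts as a hit.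

And the oxygen end? There the geometry shows O3-C2 measuring 2.21 Å, and the ring ends with O3-C2 measuring 1.44 Å at the product end of the path. On this second distance, the blind forecast of 2.15 Å for O3-C2 at the transition state was 0.06 Å too short, which counts as a hit.

A length alone does not tell how much of a bond exists, and a measure of bonding is needed. For that measure, the bond orders are of Wiberg's kind, in the IAO basis and the charges are IAO charges, at B3LYP-D3(BJ)/def2-SVP. By this measure C8-C9 stands at 29% of its change in bond order at the transition state, and O3-C2 stands at 30% of its change in bond order. The bonds already present in the two partners answer with a bond order of 2.09 for C8-N7, a bond order of 1.56 for C9-C2 and a bond order of 1.44 for O3-N7. Where on the way from reactants to product does that place the saddle point? The blind forecast that the transition state would be early holds: this is an early transition state.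

What do the orbitals say about the two directions of electron flow? In the calculation, the gap from the HOMO of partner A to the LUMO of partner B at B3LYP-D3(BJ)/def2-SVP, 6.7 eV, is larger than the gap from the HOMO of partner B to the LUMO of partner A at B3LYP-D3(BJ)/def2-SVP, 6.4 eV.

How high is the climb, and in what terms is it counted? The convention comes before any energy: what follows is free energy (low modes after Grimme, 1 M) at ωB97M-V/def2-TZVP on geometries from B3LYP-D3(BJ)/def2-SVP in the gas phase wherever nothing else is named, with each barrier counted from the complex of the two partners. What does it cost to bring each partner into its shape at the saddle point? Here the electronic distortion energy of partner A at B3LYP-D3(BJ)/def2-SVP in the gas phase, 20.0 kcal/mol, is larger than that of partner B, 5.7 kcal/mol. Where does the path end? The ring closure comes with a reaction energy in free energy (low modes after Grimme, 1 M) between the minima at the two ends of the path at ωB97M-V/def2-TZVP//B3LYP-D3(BJ)/def2-SVP in the gas phase that comes to -40.1 kcal/mol. Does the choice of functional matter on fixed geometries? It does: with the saddle point and the minima on both sides kept as optimised at B3LYP-D3(BJ)/def2-SVP, the barrier in free energy (low modes after Grimme, 1 M) above the complex of the two partners in the gas phase comes to 16.9 kcal/mol at B3LYP-D3(BJ)/def2-SVP, 15.0 kcal/mol at B3LYP-D3(BJ)/6-31G(d), 17.3 kcal/mol at PBE0-D3(BJ)/def2-TZVP, 19.9 kcal/mol at ωB97X-D/def2-SVP and 19.3 kcal/mol at ωB97M-V/def2-TZVP. The value to be judged is a barrier in free energy (low modes after Grimme, 1 M) above the complex of the two partners at ωB97M-V/def2-TZVP//B3LYP-D3(BJ)/def2-SVP in the gas phase that comes to 19.3 kcal/mol. The blind forecast of 15.0 kcal/mol for the barrier in free energy (low modes after Grimme, 1 M) above the complex of the two partners at ωB97M-V/def2-TZVP//B3LYP-D3(BJ)/def2-SVP in the gas phase was 4.3 kcal/mol too low.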